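A: The forecaster could see the structures and the bonds that change, and it could see no number from the calculation. Here is the step as drawn: `O=[S:2]1(=O)[CH2:9][CH:10]=[CH:3][CH:6]=[C:1](c2c(F)c(F)c(F)c(F)c2F)[CH2:8]1>>O=[S:2]=O.Fc1c(F)c(F)c([C:1](/[CH:6]=[CH:3]\[CH:10]=[CH2:9])=[CH2:8])c(F)c1F`.

B: What can be read off the drawing before anything is worked out?

A: The reactant is a seven-membered ring. In it S2, with its two oxygens, stands between the methylene carbons C8 and C9. C1 is joined to C8 and bears the pentafluorophenyl ring. C9-S2 and C8-S2 break. The ring bonds C10-C3 and C6-C1 are drawn double on the left, and on the right C9-C10, C3-C6 and C1-C8 are drawn double.

B: What name does the step go by?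

A: The step drawn here, read from left to right, is a cheletropic loss of sulfur dioxide from a 2,7-dihydrothiepine 1,1-dioxide to a hexa-1,3,5-triene whose middle double bond is cis along the chain.

B: Which of the two breaking bonds did the forecaster single out?

A: It reasoned, mistakenly, that the aryl ring on C1 would slightly stabilize charge or radical character developing at C8 through conjugation; in fact C1 is the middle carbon of the allyl unit C8-C1-C6, so that character cannot spread into the aryl ring. The forecaster expected C8-S2 to be the more advanced of the two at the transition state, and it expected C9-S2 to stretch less.

B: And the height of the barrier?

A: The forecaster argued that this ring should give up sulfur dioxide more easily than the five-membered homolog because the triene gains more conjugation. It also expected the aryl group to add a small stabilization of the transition state.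

B: What look did it give the transition state?

A: The forecaster judged that the transition state would sit roughly midway in energy, and that it would be central.

B: Start with the geometry, then. How do the two carbon-sulfur bonds look?

A: The path opens with C9-S2 at 1.85 Å at the reactant end of the path and C8-S2 at 1.84 Å. Next comes C9-S2 at 2.54 Å at the transition state. The forecast of 2.30 Å for C9-S2 was 0.24 Å too short. Its neighbour across the sulfur shows C8-S2 at 2.19 Å. The forecast of 2.42 Å for C8-S2 was 0.23 Å too long.

B: Is that structure a true saddle point, and what moves in it?

A: The calculation finds a single imaginary frequency of 267i cm-1. C9-S2 makes up 37% of the stretching of the two breaking bonds in the imaginary mode, and C8-S2 makes up 63% of the stretching of the two breaking bonds in the imaginary mode.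

B: How high is that saddle point?

A: Here barriers are counted from the reactant at its lowest located minimum; unless something else is named they are given in electronic energy, in the gas phase, at ωB97M-V/def2-TZVP//B3LYP-D3(BJ)/def2-SVP. The climb comes out as a barrier in electronic energy above the reactant at its lowest located minimum at ωB97M-V/def2-TZVP//B3LYP-D3(BJ)/def2-SVP in the gas phase that comes to 37.0 kcal/mol. The blind forecast of 27.0 kcal/mol for the barrier in electronic energy above the reactant at its lowest located minimum at ωB97M-V/def2-TZVP//B3LYP-D3(BJ)/def2-SVP in the gas phase was 10.0 kcal/mol too low.

B: And the step as a whole, from one side of the arrow to the other?

A: For the whole step the figure is a 22.1 kcal/mol reaction energy in electronic energy between the separate, relaxed molecules of the two sides at ωB97M-V/def2-TZVP//B3LYP-D3(BJ)/def2-SVP in the gas phase.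

B: How far have the two bonds come at the saddle point?

A: The bond orders are of Wiberg's kind, in the IAO basis and the charges are IAO charges, at B3LYP-D3(BJ)/def2-SVP. The breaking pair stands as C9-S2 with a bond order of 0.19 at the transition state and C8-S2 with a bond order of 0.37. C9-S2 has made 74% of its change in bond order, and C8-S2 has made 51% of its change in bond order.

B: In what sequence do they go?

A: Along the path the bonds change in one stage, and along the path C9-S2 changes before C8-S2. In the same structure, at the transition state, C8-S2 is less advanced than C9-S2.

B: What about the carbon chain of the ring?

A: The three bonds drawn double on the right show C9-C10 with a bond order of 1.60 at the transition state, C3-C6 with a bond order of 1.53 and C1-C8 with a bond order of 1.38. The remaining two show C10-C3 with a bond order of 1.29 and C6-C1 with a bond order of 1.30.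

B: Where on the path does the saddle point stand, then?

A: The two breaking bonds have made 63% of their change in bond order on average. The blind forecast that the transition state would be central does not hold: the transition state is late.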